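`CO/[CH:4]=[CH:5]/COC/[CH:8]=[CH:6]/[CH:3]=[CH2:9]`

Two bonds have to be made here, C9-C4 and C8-C5, and none has to be cut outright. The starting material is `C=C/C=C/COC/C=C/OC`, with labels `CO/[CH:4]=[CH:5]/COC/[CH:8]=[CH:6]/[CH:3]=[CH2:9]`. At one end of the chain stands a butadiene unit, C9, C3, C6 and C8 in a row. At the other end stands an alkene, C4 and C5, with a methoxy group on C4. An ether chain of three atoms ties C8 to C5, so both reacting parts belong to one molecule.

When C9-C4 forms and C8-C5 forms, a six-membered carbon ring closes, and the ether chain with C8 and C5 closes a five-membered ring with one oxygen in it. The two rings share the C8-C5 bond. Within the old butadiene unit, C9-C3 drops to a single bond and C6-C8 drops to a single bond, while C3-C6 rises to a double bond. The alkene bond C4-C5 drops to a single bond. The product is `CO[C@H:4]1[CH2:9][CH:3]=[CH:6][C@@H:8]2COC[C@@H:5]21`, with three stereocentres, at C4, C5 and C8. The calculation describes the shape of the transition state as cis.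

For anybody planning this ring closure, the questions are plain. How high is the barrier? How much energy does the closure give back? And how much does either number depend on the level chosen for the energy? Every structure, the saddle point and the minima on both sides of it, was optimised at B3LYP-D3(BJ)/def2-SVP; the other levels are single points on those structures.

A word on bookkeeping comes before the energies: what follows is electronic energy at B3LYP-D3(BJ)/def2-SVP in the gas phase wherever nothing else is named, with each barrier counted from the reactant at its lowest located minimum. The geometry's own level yields a barrier in electronic energy above the reactant at its lowest located minimum at B3LYP-D3(BJ)/def2-SVP in the gas phase that comes to 27.7 kcal/mol. For the closure as a whole it returns a reaction energy of -33.4 kcal/mol in electronic energy between the separate, relaxed molecules of the two sides at B3LYP-D3(BJ)/def2-SVP in the gas phase.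

What does the next level say? The single points there lead to a barrier in electronic energy above the reactant at its lowest located minimum at PBE0-D3(BJ)/def2-TZVP//B3LYP-D3(BJ)/def2-SVP in the gas phase that comes to 26.4 kcal/mol. Set against B3LYP-D3(BJ)/def2-SVP, PBE0-D3(BJ)/def2-TZVP//B3LYP-D3(BJ)/def2-SVP lowers the barrier, counted from the reactant at its lowest located minimum, by 1.3 kcal/mol, both in electronic energy in the gas phase. Its answer for the whole closure is a reaction energy of -39.9 kcal/mol in electronic energy between the separate, relaxed molecules of the two sides at PBE0-D3(BJ)/def2-TZVP//B3LYP-D3(BJ)/def2-SVP in the gas phase.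

The remaining three levels are taken one basis set at a time. The one sharing the basis set of the geometry comes out with a barrier in electronic energy above the reactant at its lowest located minimum at ωB97X-D/def2-SVP//B3LYP-D3(BJ)/def2-SVP in the gas phase that comes to 31.3 kcal/mol. Set against B3LYP-D3(BJ)/def2-SVP, ωB97X-D/def2-SVP//B3LYP-D3(BJ)/def2-SVP raises the barrier, counted from the reactant at its lowest located minimum, by 3.6 kcal/mol, both in electronic energy in the gas phase. Next in line stands a barrier in electronic energy above the reactant at its lowest located minimum at ωB97X-D/6-311+G(d,p)//B3LYP-D3(BJ)/def2-SVP in the gas phase that comes to 31.8 kcal/mol. Set against B3LYP-D3(BJ)/def2-SVP, ωB97X-D/6-311+G(d,p)//B3LYP-D3(BJ)/def2-SVP raises the barrier, counted from the reactant at its lowest located minimum, by 4.1 kcal/mol, both in electronic energy in the gas phase. The third of them has a barrier in electronic energy above the reactant at its lowest located minimum at ωB97X-D/def2-TZVP//B3LYP-D3(BJ)/def2-SVP in the gas phase that comes to 33.1 kcal/mol. Set against B3LYP-D3(BJ)/def2-SVP, ωB97X-D/def2-TZVP//B3LYP-D3(BJ)/def2-SVP raises the barrier, counted from the reactant at its lowest located minimum, by 5.3 kcal/mol, both in electronic energy in the gas phase.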